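The reactant `C[N-:6][N+:5]#[C:4]C(F)(F)F` has a methyl group on N6 and a trifluoromethyl group on C4. The alkyne `C[C:1]#[C:3]COC` has a methyl group on C1 and a methoxymethyl group on C3. In the other member, the alkyne `C[C:1]#[C:3]CC` has an ethyl group on C3 in its place. The new bonds are C4-C3 and N6-C1, and they close the five-membered ring of `COCc1c(C(F)(F)F)nn(C)c1C`.

Where does the change sit? C3 is one end of the new bond C4-C3, and the varied group stands directly on it. Both groups start with a methylene on C3. Next to that methylene, the methoxymethyl group has an oxygen and the ethyl group has a methyl.

What should the oxygen do to the barrier? From the structures one would expect the alkyne to act as the electron donor towards a dipole drained by its trifluoromethyl group. The forecaster reasoned that an ethyl group would be a plain donor. It argued that the oxygen would pull density through the methylene and leave the triple bond a poorer donor. It also expected a weak contact between the oxygen and the dipole in the complex, and it reasoned that this would add to the apparent barrier. The forecaster concluded that the ethyl member would have the lower barrier and gave a size for the gap.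

The level is ωB97M-V/def2-TZVP//B3LYP-D3(BJ)/def2-SVP in the gas phase and the energies are given in electronic energy, unless something else is named; a barrier is counted from the complex of the two partners. The blind forecast that the ethyl member would have the lower barrier does not hold: the barrier in electronic energy above the complex of the two partners at ωB97M-V/def2-TZVP//B3LYP-D3(BJ)/def2-SVP in the gas phase for the methoxymethyl member, 12.4 kcal/mol, is lower than that for the ethyl member, 14.1 kcal/mol. As for the size of the gap, the blind forecast of 1.2 kcal/mol for the gap by which the ethyl member would lie below the other, both barriers taken in electronic energy above the complex of the two partners at ωB97M-V/def2-TZVP//B3LYP-D3(BJ)/def2-SVP in the gas phase, came out 2.9 kcal/mol too large. Set side by side, the barrier in electronic energy above the complex of the two partners at ωB97M-V/def2-TZVP//B3LYP-D3(BJ)/def2-SVP in the gas phase of the methoxymethyl member lies 1.7 kcal/mol below that of the ethyl member.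

How far have the new bonds come at each transition state? The question at C3 concerns C4-C3, and at the other end of the alkyne it concerns N6-C1. Bond orders are Wiberg bond orders in the IAO basis, at B3LYP-D3(BJ)/def2-SVP. At the transition state of the methoxymethyl member, C4-C3 and N6-C1 are about equally far along, and at the transition state of the ethyl member, C4-C3 and N6-C1 are about equally far along. Along the path, the transition state is early in both members. Across the pair, the two members are about the same in the mean share of their change in bond order that the two forming bonds have made, the share of its change in bond order that C4-C3 has made, the share of its change in bond order that N6-C1 has made and the synchronicity, all at the transition state.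

Where does the step end? The reaction energy in electronic energy between the minima at the two ends of the path at ωB97M-V/def2-TZVP//B3LYP-D3(BJ)/def2-SVP in the gas phase for the ethyl member, -109.3 kcal/mol, is higher than that for the methoxymethyl member, -114.6 kcal/mol.

What do the barriers look like at the level of the geometries? The calculation yields a 10.0 kcal/mol barrier in electronic energy above the complex of the two partners at B3LYP-D3(BJ)/def2-SVP in the gas phase for the methoxymethyl member. Beside it stands an 11.4 kcal/mol barrier in electronic energy above the complex of the two partners at B3LYP-D3(BJ)/def2-SVP in the gas phase for the ethyl member.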